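Look at the two molecules as drawn before you think about any energy. The diene `[CH2:5]=[C:6]1CC[C:2]1=[CH2:8]` is a four-membered carbon ring, and two neighbouring ring atoms, C2 and C6, each carry a methylene group outside the ring: C8 on C2, C5 on C6. The other molecule, `[CH2:9]=[CH:7]C(=O)OC`, has a methyl ester group on C7, while C9 is a bare methylene end. With the labels in place the whole step is `C1C[C:2](=[CH2:8])[C:6]1=[CH2:5].COC(=O)[CH:7]=[CH2:9]>>COC(=O)[C@H:7]1[CH2:8][C:2]2=[C:6](CC2)[CH2:5][CH2:9]1`.

Which bonds must change? C5-C9 forms and C8-C7 forms. In the drawn product C5-C6, C2-C8 and C9-C7 each drop to a single bond, and C6-C2 rises to a double bond. At the saddle point the reacting atoms form a ring of six atoms, the diene is s-cis there, and the approach is exo.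

Where do the structures come from? The saddle point and the minima on both sides were optimised at B3LYP-D3(BJ)/def2-SVP in the gas phase; each other level is a single point on those structures. Before any energy, fix the convention: unless something else is named, an energy here is an electronic energy at B3LYP-D3(BJ)/def2-SVP in the gas phase, and a barrier is counted from the separated molecules.

How high is the climb to this saddle point? The optimisation's own level yields a barrier of 10.4 kcal/mol in electronic energy above the separated molecules at B3LYP-D3(BJ)/def2-SVP in the gas phase. And where does the product lie? You find a reaction energy in electronic energy between the separate, relaxed molecules of the two sides at B3LYP-D3(BJ)/def2-SVP in the gas phase that comes to -43.9 kcal/mol.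

Now keep the same functional name and take the other basis set. What does the barrier become? The single points return a barrier of 14.0 kcal/mol in electronic energy above the separated molecules at B3LYP-D3(BJ)/def2-TZVP//B3LYP-D3(BJ)/def2-SVP in the gas phase. As for the shift, going from B3LYP-D3(BJ)/def2-SVP to B3LYP-D3(BJ)/def2-TZVP//B3LYP-D3(BJ)/def2-SVP, in electronic energy in the gas phase, raises the barrier, counted from the separated molecules, by 3.5 kcal/mol. For the two sides of the step you get a reaction energy in electronic energy between the separate, relaxed molecules of the two sides at B3LYP-D3(BJ)/def2-TZVP//B3LYP-D3(BJ)/def2-SVP in the gas phase that comes to -35.5 kcal/mol.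

Next, go back to the first basis set and change the functional name. The product side comes with a reaction energy in electronic energy between the separate, relaxed molecules of the two sides at PBE0-D3(BJ)/def2-SVP//B3LYP-D3(BJ)/def2-SVP in the gas phase that comes to -55.0 kcal/mol. For the saddle point the result is a barrier of 8.1 kcal/mol in electronic energy above the separated molecules at PBE0-D3(BJ)/def2-SVP//B3LYP-D3(BJ)/def2-SVP in the gas phase. Against the geometry's own level, going from B3LYP-D3(BJ)/def2-SVP to PBE0-D3(BJ)/def2-SVP//B3LYP-D3(BJ)/def2-SVP, in electronic energy in the gas phase, lowers the barrier, counted from the separated molecules, by 2.3 kcal/mol. Outside that comparison, ωB97M-V/def2-TZVP, which benchmarks usually find more accurate, gives this step a barrier of 17.4 kcal/mol and a reaction energy of -44.8 kcal/mol on the same geometries.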